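`c1ccc(N2CC[CH:11]([c:3]3nn[c:2]([CH3:4])[n:7]3-[c:1]3[cH:10]ccc[c:12]3[CH3:6])[CH2:5]C2)nc1`

Four rings make up this molecule. A pyridine carries a piperidine through the piperidine nitrogen, the piperidine carbon C11 carries a triazole at C3, and the triazole nitrogen N7 carries a benzene ring at C1. Here is the drawing: `c1ccc(N2CC[CH:11]([c:3]3nn[c:2]([CH3:4])[n:7]3-[c:1]3[cH:10]ccc[c:12]3[CH3:6])[CH2:5]C2)nc1`. Both geometries and energies are those of the neural network potential OrbMol v2. The bond to watch is N7-C1, which joins the triazole to the benzene ring, and the pyridine sits at the far end of the piperidine, away from that bond. The motion is the passage of two linked aromatic rings through one plane. Of the four atoms beside the axis, C3 bears a branched alkyl carbon, C2 bears a methyl group, C10 bears a hydrogen and C12 bears a methyl group.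

The drawing leaves several things open. How do the two rings stand against each other at rest? Which edges meet as they pass, and which hydrogens come nearest? Does the piperidine stay put on its bond to C3? How much energy does the passage cost, and do the two ends differ?

The twist of one ring against the other reads 6° at the top of the barrier, against about 85° in the starting form and about 85° in the final form. At the top of the barrier C2 faces C10 and C3 faces C12. At the top of the barrier the torsion angle C2-N7-C1-C12 comes to 178°. At the top of the barrier the angle N7-C1-C12 comes to 129°; it is 119° in the starting form and 119° in the final form. Read the labels first for the contacts: H4 belongs to the methyl group on C2, H10 to C10, H11 to C11 and H6 to the methyl group on C12. Where C2 passes C10, the nearest approach is H4···H10 at 1.85 Å. On the edge where C3 faces C12, the closest contact at the top of the barrier is H11···H6 at 1.85 Å.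

C5 is a ring carbon of the piperidine, bonded to C11. The torsion N7-C3-C11-C5 measures 125° at the top of the barrier. A turn about C3-C11 comes with the motion. The potential mimics ωB97M-V/def2-TZVPD. Now for the energies. Counting starts at the starting form, in gas-phase electronic energy. The passage takes a climb of 34.0 kcal/mol to the saddle point. The barrier comes from a single starting conformer. The end lies at 0.4 kcal/mol against the start, which counts as level. Only this passage was computed, not the one that brings C2 past C12.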